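The two reactions differ in a single group on the five-membered diene. In the methyl member, `C[C:6]1=[CH:7][CH:2]=[CH:5]C1`, C6 bears a methyl group; in the cyano member, `N#CC1=CC=CC1`, the same carbon bears a cyano group. The partner is the same alkyne in both cases, `C#CC#N`, and the labelled scheme for the methyl case is `C[C:6]1=[CH:7][CH:2]=[CH:5]C1.N#C[C:8]#[CH:1]>>C[C@:6]12C[C@H:5]([CH:2]=[CH:7]1)[CH:1]=[C:8]2C#N`. The varied group therefore sits directly on a reacting atom. C6 is one terminus of the diene, and it is the atom at which C6-C8 forms. At the other terminus C5-C1 forms, and C5 carries only hydrogen in both members. C8 is the alkyne carbon that bears the cyano group of the partner, while C1 is the unsubstituted alkyne end. The reacting atoms make up a ring of six at each transition state.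

Three questions are open. How high is each barrier? How far has each of the two new bonds come at the saddle point, and how evenly? Where does each reaction end in energy?

On conventions, energies are given in electronic energy at ωB97M-V/def2-TZVP//B3LYP-D3(BJ)/def2-SVP in the gas phase, unless something else is named, and a barrier is counted from the separated molecules. According to the calculation, going from the methyl member to the cyano member raises the barrier in electronic energy above the separated molecules at ωB97M-V/def2-TZVP//B3LYP-D3(BJ)/def2-SVP in the gas phase by 4.7 kcal/mol, from 15.7 kcal/mol to 20.4 kcal/mol.

The changed group stands on C6. The bond to examine at the outset is C6-C8, and here C6-C8 at the transition state of the methyl member, 2.88 Å, is longer than that bond at the transition state of the cyano member, 2.63 Å. At the unsubstituted terminus, C5-C1 at the transition state of the methyl member, 1.96 Å, is shorter than that bond at the transition state of the cyano member, 2.00 Å.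

Lengths alone leave open how much bonding has developed, and for that purpose the bond orders are of Wiberg's kind, in the IAO basis, at B3LYP-D3(BJ)/def2-SVP. Within the methyl member, at the transition state of the methyl member, C6-C8 is less advanced than C5-C1. For the other substrate, C5-C1 is further along than C6-C8 at the transition state of the cyano member. How evenly the six changing bonds proceed is expressed by a single index, and the synchronicity at the transition state of the methyl member, 0.44, is smaller than that at the transition state of the cyano member, 0.58. As for the overall degree of bond making, the mean share of their change in bond order that the two forming bonds have made at the transition state of the methyl member, 30%, and that at the transition state of the cyano member, 32%, are about the same. On the position along the path, the transition state is early in both members.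

The end points remain to be set side by side. In the computed energies, the reaction energy in electronic energy between the separate, relaxed molecules of the two sides at ωB97M-V/def2-TZVP//B3LYP-D3(BJ)/def2-SVP in the gas phase for the methyl member, -40.6 kcal/mol, is lower than that for the cyano member, -34.1 kcal/mol.

The optimised geometries carry energies of their own, and there the barrier in electronic energy above the separated molecules at B3LYP-D3(BJ)/def2-SVP in the gas phase for the methyl member, 7.1 kcal/mol, is lower than that for the cyano member, 13.5 kcal/mol. What these two cases establish is confined to one pair of substituents at one position, with one alkyne partner.

And the C6-C8 distance at the two saddle points, set against the barrier?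

In this pair the lower barrier in electronic energy above the separated molecules at ωB97M-V/def2-TZVP//B3LYP-D3(BJ)/def2-SVP in the gas phase goes with the longer C6-C8 distance at the transition state.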